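Look at what sits on the reacting atoms in the step as drawn: `C/[N:3]=[C:6](\C)[O:1][c:2]1ccccc1C(F)(F)F>>C[N:3]([C:6](C)=[O:1])[c:2]1ccccc1C(F)(F)F`. The step drawn here, read from left to right, is a Chapman rearrangement.

What do you see on the left? The molecule there is an aryl imidate. Start at C6, which carries a methyl group, a double bond to N3 and a single bond to O1. N3 carries a methyl group of its own. O1 links C6 to C2, a carbon of a benzene ring. Now look at the two ring neighbours of C2: one bears a trifluoromethyl group, and the other bears a hydrogen.

And on the right? That molecule is an amide. Here C6 carries a double bond to O1 and a single bond to N3, and N3 is bonded to three carbons: its methyl carbon, C6 and the ring carbon C2. The two sides hold the same atoms, and neither molecule carries a formal charge, which makes them isomers.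

Which bond is new on the product side? Compare the two drawings atom by atom, and you find that C2-N3 forms. Which bond is gone? C2-O1 breaks, and C2 passes from O1 to N3. What happens between C6 and its two heteroatoms? O1-C6 rises to a double bond, and C6-N3 drops to a single bond.

The energies are electronic, in the gas phase; each reaction energy is taken between the reactant and the product, each at its lowest located minimum; the geometries come from B3LYP-D3(BJ)/def2-SVP and stay the same at both levels. From B3LYP-D3(BJ)/def2-SVP to B3LYP-D3(BJ)/def2-TZVP this step's reaction energy goes from -17.6 kcal/mol to -16.2 kcal/mol; the shift is +1.4 kcal/mol. Over 151 counted steps of this class, the median shift is +1.0 kcal/mol, with eight of ten between +0.2 kcal/mol and +1.6 kcal/mol; this step, one of those counted, lies inside that span. On a further step of the class, the estimate of the reaction energy at B3LYP-D3(BJ)/def2-TZVP is the value at B3LYP-D3(BJ)/def2-SVP plus 1.0 kcal/mol, with a margin of 0.8 kcal/mol, as far as that span reaches from the median; the margin is on the shift between the two levels alone, not on how accurate either level is. This step by the rule: -17.6 kcal/mol plus 1.0 kcal/mol comes to -16.6 kcal/mol; at B3LYP-D3(BJ)/def2-TZVP the calculation gives -16.2 kcal/mol; the difference, 0.4 kcal/mol, is inside the margin.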